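The ring of reacting atoms at the saddle point of `C/[N+:1]([O-:9])=[CH:8]/c1ccc(Cl)cc1.C[C:3]#[C:4]CC#N>>C[N:1]1[O:9][C:3](C)=[C:4](CC#N)[C@H:8]1c1ccc(Cl)cc1` has five members: N1, O9, C3, C4 and C8. As drawn, from left to right, this step is a 1,3-dipolar cycloaddition of a nitrone to an alkyne. On the left, N1 carries a methyl group and a formal positive charge, O9 carries a formal negative charge, and C8 carries the chlorinated benzene ring and one hydrogen. In the alkyne, C3 bears a methyl group and C4 bears the cyanomethyl group. Two bonds form, C8-C4 and O9-C3, and these close the ring of the product. C8-N1 drops to a single bond, and C4-C3, a triple bond on the left, stands as a double bond on the right.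

The saddle point and the minima on both sides were optimised at B3LYP-D3(BJ)/def2-SVP; each other level here is a single point on those structures. How high is the saddle point, and how far does its height differ from level to level? How much energy separates the two sides? What follows is electronic energy at B3LYP-D3(BJ)/def2-SVP in the gas phase, with each barrier counted from the separated molecules, wherever nothing else is named. The optimised saddle point gives the step a barrier that comes to 8.4 kcal/mol above the separated molecules, in electronic energy at B3LYP-D3(BJ)/def2-SVP in the gas phase. On the same structures, the first single point returns a barrier that comes to 10.0 kcal/mol above the separated molecules, in electronic energy at M06-2X/6-31G(d)//B3LYP-D3(BJ)/def2-SVP in the gas phase. A second single point returns a barrier that comes to 11.9 kcal/mol above the separated molecules, in electronic energy at PBE0-D3(BJ)/def2-TZVP//B3LYP-D3(BJ)/def2-SVP in the gas phase. The third brings a barrier that comes to 12.6 kcal/mol above the separated molecules, in electronic energy at ωB97M-V/def2-TZVP//B3LYP-D3(BJ)/def2-SVP in the gas phase. The fourth brings a barrier that comes to 15.8 kcal/mol above the separated molecules, in electronic energy at ωB97X-D/def2-TZVP//B3LYP-D3(BJ)/def2-SVP in the gas phase.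

Now the two sides of the step, the nitrone and the alkyne on one and the ring product on the other. The optimised minima give a -47.7 kcal/mol reaction energy between the separate, relaxed molecules of the two sides, in electronic energy at B3LYP-D3(BJ)/def2-SVP in the gas phase. The first single point on those minima returns a -53.9 kcal/mol reaction energy between the separate, relaxed molecules of the two sides, in electronic energy at M06-2X/6-31G(d)//B3LYP-D3(BJ)/def2-SVP in the gas phase. The second returns a -49.4 kcal/mol reaction energy between the separate, relaxed molecules of the two sides, in electronic energy at PBE0-D3(BJ)/def2-TZVP//B3LYP-D3(BJ)/def2-SVP in the gas phase. The third brings a -50.7 kcal/mol reaction energy between the separate, relaxed molecules of the two sides, in electronic energy at ωB97M-V/def2-TZVP//B3LYP-D3(BJ)/def2-SVP in the gas phase. The fourth brings a -47.7 kcal/mol reaction energy between the separate, relaxed molecules of the two sides, in electronic energy at ωB97X-D/def2-TZVP//B3LYP-D3(BJ)/def2-SVP in the gas phase.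

The barriers remain to be set side by side, level by level, in the same sequence. How far does each single point stand from the barrier at the level of the optimisation? For the first single point, with B3LYP-D3(BJ)/def2-SVP as the reference, M06-2X/6-31G(d)//B3LYP-D3(BJ)/def2-SVP gives a barrier, counted from the separated molecules, that is 1.6 kcal/mol higher, in electronic energy in the gas phase. For the second, with B3LYP-D3(BJ)/def2-SVP as the reference, PBE0-D3(BJ)/def2-TZVP//B3LYP-D3(BJ)/def2-SVP gives a barrier, counted from the separated molecules, that is 3.5 kcal/mol higher, in electronic energy in the gas phase. For the third, with B3LYP-D3(BJ)/def2-SVP as the reference, ωB97M-V/def2-TZVP//B3LYP-D3(BJ)/def2-SVP gives a barrier, counted from the separated molecules, that is 4.2 kcal/mol higher, in electronic energy in the gas phase. For the fourth, with B3LYP-D3(BJ)/def2-SVP as the reference, ωB97X-D/def2-TZVP//B3LYP-D3(BJ)/def2-SVP gives a barrier, counted from the separated molecules, that is 7.4 kcal/mol higher, in electronic energy in the gas phase.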